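How far can the median of a class stand in for one of its members? Let us take a case and walk through it, starting from the drawings.

You have two small molecules. One is `C[N:6]=[CH2:3]`, where N6 is doubly bonded to the methylene carbon C3. The other is `N[CH:5]=[O:9]`, where C5 is doubly bonded to O9 and also carries an amino group. The product is `C[N:6]1[CH:5](N)[O:9][CH2:3]1`. What has happened? Follow the labels round the product and you find a ring of four atoms: N6, C5, O9, C3. Two bonds are new: N6-C5 forms and C3-O9 forms. The two double bonds pay for this. C5-O9 drops to a single bond, and C3-N6 drops to a single bond. At the saddle point the four reacting atoms form a ring of four atoms as well.

Now step back from the case. By what is this reaction grouped with others, and over which reactions do we count?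

The members of the class share this much: N6-C5 and C3-O9 form, and C5-O9 and C3-N6 change their bond order, from two reactant molecules, in the RGD1 data set, computed anew at B3LYP-D3(BJ)/def2-SVP. Nothing else is shared by rule. The numbers of the class are counted over the 34 reactions of this class from the RGD1 data set that we have computed anew, each with a path of our own that joins its two ends.

Before you hear an energy, you need the convention: the level is ωB97M-V/def2-TZVP//B3LYP-D3(BJ)/def2-SVP in the gas phase and the energies are given in electronic energy, unless something else is named; a barrier is counted from the complex of the two partners.

What does the group offer as an anchor? It offers a median barrier of the class of 41.6 kcal/mol in electronic energy above the complex of the two partners. Toward the easy end of the spread you find a 10th-percentile barrier of the class of 26.3 kcal/mol. As for the energy change from end to end, the count yields a median reaction energy of the class of 15.1 kcal/mol in electronic energy. Keep in mind what a median is: a number of the count, and not this reaction's barrier.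

What happens when such a number is used for our case? Here, the class card's estimate of 41.2 kcal/mol for the barrier in electronic energy above the complex of the two partners at ωB97M-V/def2-TZVP//B3LYP-D3(BJ)/def2-SVP in the gas phase, made without this reaction, came out 11.7 kcal/mol too low. How good is this way of estimating over the whole count? The test gives a mean absolute error of 10.0 kcal/mol for the card's own estimate of the barrier in electronic energy (the median of the other members), each member left out in turn.

Now to the reaction's own energies. The computed path has a barrier of 52.9 kcal/mol in electronic energy above the complex of the two partners at ωB97M-V/def2-TZVP//B3LYP-D3(BJ)/def2-SVP in the gas phase. From one end of the path to the other, you find a reaction energy of 19.4 kcal/mol in electronic energy between the minima at the two ends of the path at ωB97M-V/def2-TZVP//B3LYP-D3(BJ)/def2-SVP in the gas phase. Where along the path does the saddle point lie? In the calculation, this is a central transition state.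

The lengths of the two new bonds remain. What does the group show for them? For one bond the spread runs from a 10th-percentile N6-C5 length of 1.54 Å at the transition states of the class to a 90th-percentile N6-C5 length of 2.22 Å. For the other bond there is a median C3-O9 length of 1.83 Å. Can these be turned into estimates for our saddle point? For the bond from nitrogen to carbon, the class card's estimate of 1.94 Å for N6-C5 at the transition state, made without this reaction, came out 0.11 Å too short. For the bond from carbon to oxygen, the class card's estimate of 1.84 Å for C3-O9 at the transition state, made without this reaction, came out 0.09 Å too long. The optimised saddle point itself has 2.05 Å for N6-C5 and 1.75 Å for C3-O9 at the transition state.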